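`C/[N+:2]([CH2-:4])=[CH:9]\C#N.CC(C)(C)[CH:5]=[CH2:6]>>CC(C)(C)[C@@H:5]1[CH2:4][N:2](C)[C@H:9](C#N)[CH2:6]1`

`C/[N+:2]([CH2-:4])=[CH:9]\C#N.C1CC1[CH:5]=[CH2:6]>>C[N:2]1[CH2:4][C@H:5](C2CC2)[CH2:6][C@@H:9]1C#N`

As drawn, from left to right, either reaction is a 1,3-dipolar cycloaddition of an azomethine ylide to an alkene.

The tert-butyl member and the cyclopropyl member share one dipole, `[CH2-:4]/[N+:2](C)=[CH:9]/C#N`. Its three-atom unit runs from the methylene carbon C4, drawn with the negative charge, through the positively charged nitrogen N2, which carries a methyl group, to the methine carbon C9, which carries a cyano group. The partner in each case is a monosubstituted alkene with a terminal methylene carbon C6 and a methine carbon C5. In both reactions C9-C6 forms and C4-C5 forms, while C6-C5 and N2-C9 drop to single bonds; no bond breaks as drawn. The one group that is changed is the substituent on C5: the tert-butyl member has a tert-butyl group there, in `[CH2:6]=[CH:5]C(C)(C)C`, and the cyclopropyl member has a cyclopropyl group, in `[CH2:6]=[CH:5]C1CC1`. C5 is one of the atoms that gains a new bond, and the changed group sits directly on it. The products, `C[N:2]1[CH2:4][C@@H:5](C(C)(C)C)[CH2:6][C@H:9]1C#N` for the tert-butyl member and `C[N:2]1[CH2:4][C@H:5](C2CC2)[CH2:6][C@@H:9]1C#N` for the cyclopropyl member, are pyrrolidines: saturated rings of five atoms, one of them nitrogen. In each product the methyl group remains on N2, the cyano group on C9 and the changed group on C5.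

A gap is called only where it is larger than 1.0 kcal/mol; a barrier means, for both members, the height above the separated molecules; each structure is the one optimised at B3LYP-D3(BJ)/def2-SVP, whatever the level of its energy; the kind of energy and the medium stay the same throughout: electronic energy, in the gas phase. The members are compared by their endo transition states, and the exo ones are left out.

The tert-butyl member comes to a barrier of 6.1 kcal/mol at M06-2X/def2-TZVP, the cyclopropyl member to one of 4.1 kcal/mol; the gap is 2.0 kcal/mol, and the lower barrier is the cyclopropyl member's.

For the tert-butyl member the barrier at ωB97M-V/def2-TZVP is 5.6 kcal/mol, for the cyclopropyl member it is 3.6 kcal/mol, a gap of 2.0 kcal/mol with the cyclopropyl member as the lower.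

The tert-butyl member's barrier moves by -0.5 kcal/mol from M06-2X/def2-TZVP to ωB97M-V/def2-TZVP, the cyclopropyl member's by -0.5 kcal/mol: taken as the cyclopropyl member's barrier less the tert-butyl member's, the gap is -2.0 kcal/mol before the change and after, the same to the tenth.

Among 93 counted pairs that 110 reactions of the class form, the sizes of the moves have these medians: 0.2 kcal/mol for a barrier, 0.2 kcal/mol for a gap; for eight of ten gaps the move is 0.4 kcal/mol or less; among the 60 pairs with a called gap at M06-2X/def2-TZVP the order is the same at ωB97M-V/def2-TZVP for 56, the other way round for none and too close to call for 4; this pair is among those counted.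

When a further pair of the class is taken up, the gap at M06-2X/def2-TZVP stands for the gap at ωB97M-V/def2-TZVP, give or take 0.4 kcal/mol in eight cases of ten; a barrier by itself moves by 0.2 kcal/mol in the median, no further than a gap (0.2 kcal/mol); what is counted is what the change of level does to a pair's gap, not the error of either level.

This pair's own move of the gap, 0.0 kcal/mol, lies within the 0.4 kcal/mol that covers eight cases of ten; the order of the two holds, with the cyclopropyl member the lower at M06-2X/def2-TZVP as at ωB97M-V/def2-TZVP.

How often such an estimate holds was counted on some computed cases of the class; for further cases it may hold less often.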